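What has to be known before anything else is what is drawn: `c1ccc(S/[CH:2]=[CH:8]/[CH:6]=[CH2:7])cc1.C[C:4]#[C:3]C#N>>C[C:4]1=[C:3](C#N)[CH2:7][CH:6]=[CH:8][C@H:2]1Sc1ccccc1`. The forecaster's first thought was that the triple bond would leave a double bond between C3 and C4 in the new ring, and that this double bond could not be fully conjugated with the ring. The forecaster reasoned that the pull toward the product would therefore be weak, and that the transition state should sit near the middle of the path.

As drawn, from left to right, this step is a Diels-Alder reaction with an alkyne as the dienophile.

Partner A is `[CH2:7]=[CH:6]/[CH:8]=[CH:2]/Sc1ccccc1`, which bears C2, C6, C7 and C8, and partner B is `C[C:4]#[C:3]C#N`, which bears C3 and C4.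

What else can be read off the drawing? The phenylthio group stands on C2, at one end of the diene chain, and C7 is the methylene end at the other. The cyano group stands on C3 and the methyl group on C4. Two bonds form, C7-C3 and C2-C4, and they close a six-membered ring. Inside that ring C7-C6 drops to a single bond, C8-C2 drops to a single bond, and C6-C8 rises to a double bond.

What would these groups do to the height of the climb? The forecaster reasoned that the phenylthio group would raise the occupied orbital of the diene and place the largest nucleophilic character on C7. It reasoned that the cyano group would make C4 the more electrophilic end of the triple bond. The forecaster judged the drawn pairing mismatched, since the most nucleophilic diene carbon would meet the less electrophilic alkyne carbon. The forecaster concluded that the barrier would lie somewhat above that of the opposite orientation. The forecaster judged the alkyne a moderate dienophile and guessed a barrier on that footing.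

And how far apart should the reacting carbons stand at the top of the climb? The forecaster pictured the phenylthio group next to the methyl group across the C2-C4 contact, and it expected that bond to be the longer of the two.

The calculation takes over from here, one question at a time. What separates C7 from C3 at the saddle point? The optimised structure has C7-C3 at 2.22 Å at the transition state. The forecast of 2.20 Å for C7-C3 was 0.02 Å too short, which counts as a hit.

The same question goes to the other contact, and the saddle point has C2-C4 at 2.40 Å. The forecast of 2.31 Å for C2-C4 was 0.09 Å too short, which counts as a hit.

How much distance do these contacts still have to cover? The product end of the path holds C7-C3 at 1.51 Å at the product end of the path and C2-C4 at 1.50 Å.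

Lengths alone leave open how much bonding has developed, and a scale is needed for that. Charges are IAO charges and bond orders are Wiberg bond orders in the IAO basis, at B3LYP-D3(BJ)/def2-SVP. On that scale the saddle point has C7-C3 with a bond order of 0.31 at the transition state and C2-C4 with a bond order of 0.26. What has happened meanwhile to the bonds already present? The same structure carries C3-C4 with a bond order of 2.30, C7-C6 with a bond order of 1.53 and C8-C2 with a bond order of 1.50. The remaining bond of the chain stands as C6-C8 with a bond order of 1.35.

Is there a resting point along the way? The path runs in one stage. The two new bonds come with a synchronicity of 0.90 at the transition state. How far has each of them travelled? C7-C3 has made 31% of its change in bond order at the transition state, and C2-C4 has made 25% of its change in bond order. On average the two forming bonds stand at 28% of their change in bond order. The blind forecast that the transition state would be central does not hold: the saddle point is early.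

What does the charge do by then? Partner A has given up 0.13 e of charge at the transition state, and partner B has taken up 0.13 e of charge at the transition state. Which pair of frontier orbitals stands closer? The gap from the HOMO of partner A to the LUMO of partner B at B3LYP-D3(BJ)/def2-SVP, 4.3 eV, is smaller than the gap from the HOMO of partner B to the LUMO of partner A at B3LYP-D3(BJ)/def2-SVP, 7.0 eV.

That leaves the energies, and one convention has to be fixed for them: unless something else is named, barriers are counted from the separated molecules and given in electronic energy, in the gas phase, at ωB97M-V/def2-TZVP//B3LYP-D3(BJ)/def2-SVP. What lies between the two ends of the step? The calculation places there a reaction energy of -65.8 kcal/mol at ωB97M-V/def2-TZVP//B3LYP-D3(BJ)/def2-SVP in the gas phase, in electronic energy, between the separate, relaxed molecules of the two sides.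

What does reaching the saddle point cost, and what pays part of that cost? The 16.1 kcal/mol of electronic energy to distort partner A, the 17.7 kcal/mol of electronic energy to distort partner B and the electronic interaction energy of -16.5 kcal/mol between them add up to the barrier of 17.3 kcal/mol in electronic energy above the separated molecules at B3LYP-D3(BJ)/def2-SVP in the gas phase.

Does the surrounding medium matter to that figure? At B3LYP-D3(BJ)/def2-SVP, in electronic energy, the SMD (solvation model based on density) continuum model of toluene in place of the gas phase raises the barrier, counted from the separated molecules, by 1.1 kcal/mol. At B3LYP-D3(BJ)/def2-SVP, in electronic energy, the SMD (solvation model based on density) continuum model of acetonitrile in place of the gas phase moves the barrier, counted from the separated molecules, by 0.7 kcal/mol: the two values count as about the same.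

How much does the figure depend on the method? With the saddle point and the minima on both sides kept as optimised at B3LYP-D3(BJ)/def2-SVP, the barrier in electronic energy above the separated molecules in the gas phase comes to 17.3 kcal/mol at B3LYP-D3(BJ)/def2-SVP, 16.4 kcal/mol at B3LYP-D3(BJ)/6-31G(d), 20.3 kcal/mol at B3LYP-D3(BJ)/def2-TZVP, 24.9 kcal/mol at ωB97X-D/def2-TZVP and 23.5 kcal/mol at ωB97M-V/def2-TZVP. The blind forecast of 23.0 kcal/mol for the barrier in electronic energy above the separated molecules at ωB97M-V/def2-TZVP//B3LYP-D3(BJ)/def2-SVP in the gas phase was 0.5 kcal/mol too low, which counts as a hit.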